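What could the forecaster see? It could see the structures and the bonds that change; it could see no computed energy and no computed length. The reaction as drawn is `Br[c:3]1c(NC(=O)CSc2n(c(C)nn2)-c2ccc(cc2)C)cc[c:6](OC(F)(F)F)[cH:9]1.[C:7](F)(F)F>>n1(c(SCC(NC2=[C:3]([C@@H:9]([C:7](F)(F)F)[C:6](C=C2)OC(F)(F)F)Br)=O)nnc1C)-c1ccc(cc1)C`. As drawn, the step is an addition of a small carbon radical to a ring carbon of a six-membered aromatic ring. The new bond C9-C7 forms at the ring carbon that bears a hydrogen and stands between C3, which bears the bromine, and C6, which bears the trifluoromethoxy group. In the product as drawn, C6-C9 becomes a single bond and C9-C3 becomes single.

What has to be known before any figure can be named? From the structures one would expect a clearly exothermic step, because the new bond should more than repay what the ring gives up. The forecaster reasoned that such a step should have an early transition state. The forecaster thought the neighbours on C3 and C6 should cost something as the radical approaches. The forecaster reasoned that the amide nitrogen should do little for C9 because it stands meta to that carbon. It argued that bromine and the oxygen of the trifluoromethoxy group should both withdraw electron density and disfavour attack by an electrophilic radical. The forecaster concluded that this site should be somewhat less reactive than plain benzene. Weak attractive contact between the radical and the large substrate should offset part of that cost. The forecaster judged that this balance should fix the barrier, and it expected a long C9-C7 bond at the saddle point.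

The first thing to check is how the ring looks next to the attacked carbon. The calculation finds C6-C9 at 1.38 Å at the path's start and C9-C3 at 1.38 Å at the path's reactant end. How long is the forming bond at the transition state? The optimised structure shows C9-C7 measuring 2.19 Å at the transition state. The guess of 2.32 Å for C9-C7 is 0.13 Å longer than the calculated value. And the two ring bonds in that picture? The same structure shows a C6-C9 distance of 1.41 Å at the saddle and C9-C3 at 1.41 Å in the transition structure. For the finished bond and its ring neighbours the computed values are C9-C7 at 1.55 Å in the path's last minimum, C6-C9 at 1.50 Å at the product end and C9-C3 at 1.50 Å at the product end.

What remains is the energy, and a sceptic asks what stands behind it. For the energies, the scale is gas-phase electronic energy, from the separated molecules. The neural network potential OrbMol v2 supplied both energies and geometries. For the whole step the calculation reports a reaction energy of -22.6 kcal/mol between the isolated, relaxed molecules of both sides. How high is the climb? It comes to a barrier of 3.0 kcal/mol. The blind forecast of 5.0 kcal/mol for the barrier lies 2.0 kcal/mol over the calculated value. A single initial conformer underlies the barrier. The potential approximates ωB97M-V/def2-TZVPD. The energy of the separated reactants was raised by four tenths of a kcal/mol, a correction fitted to DFT on related steps.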